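`C[c:7]1[n:4][c:8](=O)[o:5][n:9]1C`

Question: how does the ring oxygen O5 of `C[c:7]1[n:4][c:8](=O)[o:5][n:9]1C` pass from C8 to C7 to give `C[C:7]1([N:4]=[C:8]=O)[O:5][N:9]1C`, and what do the transition state and the climb to it look like?

The forecaster could see the two drawn structures, the list of bonds that change, and the method and medium asked for. It could see no energy, no length and no bond order from the calculation. The drawings show this much. The reactant is a ring of five atoms, in which O5 sits between N9 and C8. C8 carries an oxygen atom outside the ring, C7 carries a methyl group, and N9 carries another. In the product O5 still sits on N9. C7-O5 forms, which closes a ring of three atoms made of C7, O5 and N9. C8-O5 breaks, which opens the old ring and leaves N4 and C8 as an isocyanate arm on C7. The atoms C7, N4, C8 and O5 make up the ring of four atoms in which the change takes place.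

The forecaster reasoned that the reactant is stabilised by delocalisation over its five ring atoms and by a conjugated carbonyl group. It reasoned that the small ring of the product, with two neighbouring heteroatoms, would cost a great deal of energy. The forecaster judged that the isocyanate arm would repay only part of that cost. It also argued that no leaving group and no nucleophilic partner would help the oxygen across. The forecaster concluded that the barrier should be very high. It inferred that the transition state should be late, with O5 bridging the two carbon atoms. In that bridge the forecaster pictured the new bond as already fairly short and the old bond as well stretched.

Now the calculation, beginning with geometry. The saddle point has a single imaginary frequency of 532i cm-1, and the path has a single stage. For the new bond the calculation gives C7-O5 measuring 1.88 Å at the transition state, against C7-O5 measuring 1.39 Å at the product end of the path. On this length: the blind forecast of 1.85 Å for C7-O5 at the transition state was 0.03 Å too short, which counts as a hit. For the old bond the calculation gives C8-O5 measuring 1.43 Å at the reactant end of the path and C8-O5 measuring 1.98 Å at the transition state. On this length: the forecast of 1.80 Å for C8-O5 was 0.18 Å too short.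

The next question is how the height of the saddle point is counted. Throughout, energies are given in electronic energy at ωB97M-V/def2-TZVP//B3LYP-D3(BJ)/def2-SVP in the gas phase, unless something else is named, and a barrier is counted from the minimum at the reactant end of the path. With other functionals on the same structures the calculation gives a 66.7 kcal/mol barrier in electronic energy above the minimum at the reactant end of the path at B3LYP-D3(BJ)/def2-SVP in the gas phase. It also gives a 70.1 kcal/mol barrier in electronic energy above the minimum at the reactant end of the path at M06-2X/def2-TZVP//B3LYP-D3(BJ)/def2-SVP in the gas phase. Finally the calculation gives a 66.6 kcal/mol barrier in electronic energy above the minimum at the reactant end of the path at ωB97M-V/def2-TZVP//B3LYP-D3(BJ)/def2-SVP in the gas phase. On the barrier: the blind forecast of 45.0 kcal/mol for the barrier in electronic energy above the minimum at the reactant end of the path at ωB97M-V/def2-TZVP//B3LYP-D3(BJ)/def2-SVP in the gas phase was 21.6 kcal/mol too low. For the whole step the calculation gives a reaction energy of 30.1 kcal/mol in electronic energy between the minima at the two ends of the path at ωB97M-V/def2-TZVP//B3LYP-D3(BJ)/def2-SVP in the gas phase.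

What remains is where on the way from reactant to product the saddle point stands. That question is put to the bond orders, and here charges are IAO charges and bond orders are Wiberg bond orders in the IAO basis, at B3LYP-D3(BJ)/def2-SVP. The oxygen atom in transit is tied to both carbon atoms, with a bond order of 0.38 for C7-O5 at the transition state and a bond order of 0.34 for C8-O5. Counted as progress, C7-O5 has made 36% of its change in bond order, while C8-O5 has made 63% of its change in bond order. For the pair, the two forming and breaking bonds have made 50% of their change in bond order on average. On the position of the transition state: the blind forecast that the transition state would be late does not hold: the transition state is central.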